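What does it take for `COc1ccc([C:8]2=[C:4](C)[CH2:2][C:5](=[O:6])[CH2:3]2)cc1>>COc1ccc([C:8]([C:4](C)=[CH2:2])=[CH2:3])cc1.[C-:5]#[O+:6]` to go, and how high is the barrier?

Start with the bonds. Two bonds break, C2-C5 and C3-C5, and both end at the carbonyl carbon C5. Nothing forms between atoms that are apart in the ketone, so every other change is a change of bond order among atoms that are already joined.

Now read the ketone `COc1ccc([C:8]2=[C:4](C)[CH2:2][C:5](=[O:6])[CH2:3]2)cc1` atom by atom. Its ring has five members: C8, C4, C2, C5 and C3, going round. C8 and C4 share the one carbon-carbon double bond of the ring; C8 bears the para-methoxyphenyl group and C4 bears a methyl group. C2 and C3 are methylene carbons: C2 stands between C5 and C4, and C3 stands between C5 and C8. C5 carries O6 as the ketone oxygen.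

Take C5 out of the ring and C2 and C3 each lose a neighbour. What remains is a chain of four carbons, C3, C8, C4 and C2. In that chain C2-C4 rises to a double bond, and C8-C3 rises to a double bond. C4-C8 drops to a single bond. The chain is now the diene `[CH2:2]=[C:4](C)[C:8](=[CH2:3])c1ccc(OC)cc1`, with a double bond at each end, the para-methoxyphenyl group on C8 and the methyl group on C4.

C5 and O6 leave as a molecule of their own, carbon monoxide, `[C-:5]#[O+:6]`, with C5-O6 drawn as a triple bond, a formal minus charge on C5 and a formal plus charge on O6. The methoxy group and the benzene ring keep all their bonds as drawn. One molecule gives two, and the ring is gone. All of this is one step with one saddle point between the ketone and the products, and the height of that saddle point is what remains to be asked.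

Each number in a solvent rests on single points at the gas-phase geometries, in electronic energy at B3LYP-D3(BJ)/def2-SVP, and is set against the gas phase; the barrier is counted from the minimum at the reactant end of the path; up to 0.5 kcal/mol counts as about the same.

For the step from the ketone to the diene and carbon monoxide, the calculation finds a barrier of 56.5 kcal/mol in the gas phase.

In acetonitrile the conductor-like model raises the barrier by 2.4 kcal/mol and SMD raises it by 4.5 kcal/mol.

In toluene the conductor-like model raises the barrier by 1.3 kcal/mol and SMD raises it by 3.6 kcal/mol.

Of the two solvents in the conductor-like model, acetonitrile gives the higher barrier, by 1.1 kcal/mol.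

By charge is meant the IAO charge.

The labelled atoms as drawn are the five ring atoms C2, C3, C4, C5 and C8 and the ketone oxygen O6: at them C2-C5 and C3-C5 break, C2-C4 rises to a double bond, C8-C3 rises to a double bond, C4-C8 drops to a single bond, and C5-O6 is drawn as a triple bond in the product.

The labelled atoms bear 0.38 e less charge, whatever its sign, at the transition state than at the reactant end of the path.

In every 100 steps computed alike whose labelled atoms bear over 0.10 e less charge, signs aside, at the transition state, acetonitrile in the conductor-like model lowers the barrier in 31, raises it in 31 and leaves it about the same in 38: this step belongs to the 31 with the higher barrier; in SMD acetonitrile raises this step's barrier.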